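`Cc1ccc(C[CH:2]=[O+:6][BH-:4](C)C)cc1`

One bond has to be made and one has to be broken: H4-C2 forms and B4-H4 breaks, in the step `Cc1ccc(C[CH:2]=[O+:6][BH-:4](C)C)cc1>>Cc1ccc(C[CH2:2][O:6][B:4](C)C)cc1`. As drawn, from left to right, this step is a hydride shift from boron to carbon in the Lewis adduct of a borane and a carbonyl compound.

What does the left-hand structure hold? B4 carries two methyl groups and H4, and it is bonded to O6. O6 is bonded to C2 by a double bond. As drawn, B4 bears a formal negative charge and O6 a formal positive charge. C2 carries one further hydrogen and a methylene group that joins it to a benzene ring with a methyl group in the para position.

What differs in the right-hand structure? The former H4 stands on C2, which holds two hydrogens and the methylene group besides O6. C2-O6 drops to a single bond. B4 keeps its two methyl groups and its bond to O6, and it has three bonds. Both formal charges are gone. The ring and the methylene group are drawn alike on both sides.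

H4 has to leave B4 and reach C2, and O6 stands between these two atoms in the chain C2, O6, B4. The path is traced here through the lengths of H4-C2 and B4-H4 and through their bond orders; by bond order is meant the Wiberg bond order in the IAO basis. Barriers are counted from the minimum at the reactant end of the path; unless something else is named they are given in electronic energy, in the gas phase, at B3LYP-D3(BJ)/def2-SVP.

Where on the path does the transition state lie? The transition state comes at 17% of the stretch of the path in which the bonds change. Judged by how far the bond changes have come, the transition state is early.

How high is the transition state over the reactant end of the path? The calculation gives an 11.1 kcal/mol barrier in electronic energy above the minimum at the reactant end of the path at B3LYP-D3(BJ)/def2-SVP in the gas phase. Beside it stands a 10.2 kcal/mol barrier in electronic energy above the minimum at the reactant end of the path at ωB97M-V/def2-TZVP//B3LYP-D3(BJ)/def2-SVP in the gas phase.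

For B4-H4 and H4-C2, along the path the bonds change in one stage. Where do H4, C2 and B4 stand as the path goes on? At 24% of the stretch of the path in which the bonds change the electronic energy at B3LYP-D3(BJ)/def2-SVP in the gas phase is 10.8 kcal/mol above the minimum at the reactant end of the path, with H4-C2 at 1.84 Å (bond order 0.14), B4-H4 at 1.27 Å (0.75).

And where do H4-C2 and B4-H4 stand towards the close of the stretch in which they change? At 96% of that stretch the energy is -23.8 kcal/mol, with H4-C2 at 1.12 Å (bond order 0.87), B4-H4 at 1.94 Å (0.05). At 96% of that stretch the path is not yet at its end: the energy there lies 24.3 kcal/mol above the minimum at the product end of the path. The step has a -48.1 kcal/mol reaction energy in electronic energy between the minima at the two ends of the path at B3LYP-D3(BJ)/def2-SVP in the gas phase.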